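The problem as set concerns the fragmentation `C[C:8](=O)[C:1](O)(O)[C:7](C)(C)[OH:4]>>C[C:7](C)=[C:1](O)O.C[C:8](=O)[OH:4]`. How high is the barrier above the reactant, and where between the two sides does the transition state stand? The answer is wanted in the following convention. The saddle point and the energies are the RGD1 data set's: electronic energies at B3LYP-D3/TZVP in the gas phase, each side as the set optimised it, each molecule on its own. The set assigned the saddle point to this reaction with a trained classifier and reports no path followed from it at a DFT level. Bond orders (Wiberg, IAO basis) and IAO charges are ours, at B3LYP-D3(BJ)/def2-SVP on the set's geometries.

The drawn structures fix the bookkeeping. In the reactant, O4 is a hydroxyl oxygen on C7, C7 is bonded to C1, and C1 carries the acetyl carbon C8. In the products, O4 sits on C8 as part of the acid. C8-O4 forms, C1-C8 breaks and C7-O4 breaks, and C1-C7 rises to a double bond. At the transition state the reacting atoms form a ring of four atoms.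

The forecaster reasoned that a four-centre exchange of two single bonds in a neutral molecule would be costly. It reasoned that a tertiary C7 could carry positive charge, that the two hydroxyl groups on C1 would support the developing double bond, and that C8 would readily accept a lone pair of O4. The forecaster pictured an acyl fragment handed from C1 to O4, so C1-C8 should be much stretched and C8-O4 should be only partly made.

For the height of the saddle point the calculation gives a barrier above the reactant that comes to 55.5 kcal/mol. The blind forecast of 60.0 kcal/mol for the barrier was 4.5 kcal/mol too high. The balance of the two sides is a reaction energy of 11.6 kcal/mol, and the back reaction has a reverse barrier of 43.9 kcal/mol above the separate products.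

The optimised saddle point shows lengths of 1.58 Å for C8-O4 and 1.74 Å for C1-C8 and 2.11 Å for C7-O4 at the transition state. On the new bond: the forecast of 1.75 Å for C8-O4 was 0.17 Å too long. For the carbon-carbon bond that is given up, the forecast of 2.05 Å for C1-C8 was 0.31 Å too long. How far has each bond changed in bond order? C8-O4 has made 63% of its change in bond order, C1-C8 has made 29% of its change in bond order, and C7-O4 has made 75% of its change in bond order. On average the three forming and breaking bonds stand at 55% of their change in bond order, and the transition state is central.

Answer: a barrier of 55.5 kcal/mol above the reactant at B3LYP-D3/TZVP; a central transition state.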